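Two bonds have to break in `c1ccc(-[c:1]2[n:8][n:4][n:7](-c3ccco3)[n:6]2)cc1>>c1ccc([C:1]#[N+:6][N-:7]c2ccco2)cc1.[N:8]#[N:4]`: C1-N8 and N7-N4. On the left side stands a five-membered ring of C1, N8, N4, N7 and N6, with a phenyl ring on C1 and a furan ring on N7. Cut C1-N8 and N7-N4 and the ring falls into two parts: N8 and N4 leave as a molecule of their own, while C1, N6 and N7 stay as a chain that keeps both outer rings. That chain carries a formal plus on N6 and a formal minus on N7. On the right side, N4-N8 and C1-N6 are both drawn as triple bonds.

As drawn, from left to right, this step is a loss of dinitrogen from a 2,5-disubstituted tetrazole to a nitrile imine.

The saddle point and the minima on both sides were optimised at B3LYP-D3(BJ)/def2-SVP in the gas phase, and every other level here is a single point on those structures. How high is the barrier for this step, and how much does its number differ from one level to the next? And what does the energy balance between the two sides come to?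

Unless something else is named, an energy here is an electronic energy at B3LYP-D3(BJ)/def2-SVP in the gas phase, and a barrier is counted from the reactant at its lowest located minimum.

Getting the ring open costs a 33.0 kcal/mol barrier in electronic energy above the reactant at its lowest located minimum at B3LYP-D3(BJ)/def2-SVP in the gas phase. With the dispersion term left off, the step faces a 33.1 kcal/mol barrier in electronic energy above the reactant at its lowest located minimum at B3LYP/def2-SVP//B3LYP-D3(BJ)/def2-SVP in the gas phase. Another basis set brings a 32.3 kcal/mol barrier in electronic energy above the reactant at its lowest located minimum at B3LYP/6-31G(d)//B3LYP-D3(BJ)/def2-SVP in the gas phase. With another functional and another basis set, the step has a 39.4 kcal/mol barrier in electronic energy above the reactant at its lowest located minimum at PBE0-D3(BJ)/def2-TZVP//B3LYP-D3(BJ)/def2-SVP in the gas phase. The remaining level gives a 40.8 kcal/mol barrier in electronic energy above the reactant at its lowest located minimum at ωB97X-D/6-311+G(d,p)//B3LYP-D3(BJ)/def2-SVP in the gas phase.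

Now the energy balance of the whole step. The opening entry is a reaction energy in electronic energy between the separate, relaxed molecules of the two sides at B3LYP-D3(BJ)/def2-SVP in the gas phase that comes to 15.4 kcal/mol. With the dispersion term left off, the step carries a reaction energy in electronic energy between the separate, relaxed molecules of the two sides at B3LYP/def2-SVP//B3LYP-D3(BJ)/def2-SVP in the gas phase that comes to 11.2 kcal/mol. The other basis set brings a reaction energy in electronic energy between the separate, relaxed molecules of the two sides at B3LYP/6-31G(d)//B3LYP-D3(BJ)/def2-SVP in the gas phase that comes to 13.2 kcal/mol. Next in line is a reaction energy in electronic energy between the separate, relaxed molecules of the two sides at PBE0-D3(BJ)/def2-TZVP//B3LYP-D3(BJ)/def2-SVP in the gas phase that comes to 20.3 kcal/mol. The final entry is a reaction energy in electronic energy between the separate, relaxed molecules of the two sides at ωB97X-D/6-311+G(d,p)//B3LYP-D3(BJ)/def2-SVP in the gas phase that comes to 17.4 kcal/mol.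

How far does each barrier sit from the one at the level of the geometry? Begin with the dispersion term: at B3LYP-D3(BJ)/def2-SVP, in electronic energy, the D3(BJ) dispersion term moves the barrier, counted from the reactant at its lowest located minimum, by 0.1 kcal/mol, which counts as about the same. For the level with the other basis set, set against B3LYP-D3(BJ)/def2-SVP, B3LYP/6-31G(d)//B3LYP-D3(BJ)/def2-SVP moves the barrier, counted from the reactant at its lowest located minimum, by 0.7 kcal/mol, which counts as about the same, both in electronic energy in the gas phase (this shift includes the effect of dropping the dispersion correction). For the second functional, set against B3LYP-D3(BJ)/def2-SVP, PBE0-D3(BJ)/def2-TZVP//B3LYP-D3(BJ)/def2-SVP raises the barrier, counted from the reactant at its lowest located minimum, by 6.4 kcal/mol, both in electronic energy in the gas phase. For the third functional, set against B3LYP-D3(BJ)/def2-SVP, ωB97X-D/6-311+G(d,p)//B3LYP-D3(BJ)/def2-SVP raises the barrier, counted from the reactant at its lowest located minimum, by 7.8 kcal/mol, both in electronic energy in the gas phase.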